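What does this step do to the four-membered ring, and how high is its barrier?

Start from the drawing: `COC1C[O:7][CH2:4]1>>CO[C@@H]1C[O+:7]=[C-:4]1.[H][H]`. The reactant is a cyclic ether whose ring holds three carbons and one oxygen, and one of those carbons carries a methoxy group. The reacting carbon is C4, a ring methylene carrying H4a and H4b. Its neighbours in the ring are O7, the ring oxygen, and the carbon that bears the methoxy group, so the methoxy oxygen stands two bonds away from C4. O7 has C4 on one side and the other ring methylene on the other, and that methylene is also bonded to the methoxy-bearing carbon. Those are the surroundings of the step.

What is called its class here: steps of two public data sets, computed anew, whose bonds form, break and change in order between the same elements and in the same pattern as this one's.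

Now the bonds. Both departing hydrogens come from the same carbon: C4-H4a breaks and C4-H4b breaks in the same step, and the new bond H4a-H4b forms. These two atoms leave as a hydrogen molecule, the second product. C4-O7 rises to a double bond. At the saddle point, C4, H4a and H4b form a ring of three atoms, and C4-O7 lies outside that ring. The ring product keeps all four ring atoms, and what is new in it is that double bond, with a formal positive charge on O7 and a formal negative charge on C4, which now bears just O7 and the methoxy-bearing carbon. The drawing also gives the methoxy-bearing carbon a defined configuration in this product, where its two ring neighbours are a methylene and C4.

Both barriers are electronic energies in the gas phase, counted from the minimum at the reactant end of the path, on geometries from B3LYP-D3(BJ)/def2-SVP. From B3LYP/def2-SVP to B3LYP-D3(BJ)/def2-SVP this step's barrier goes from 88.9 kcal/mol to 88.3 kcal/mol: by -0.6 kcal/mol. That move has a median of -0.7 kcal/mol in its class (75 steps computed alike) and runs from -0.9 kcal/mol to -0.5 kcal/mol in eight of ten: this step lies inside that span. For a next step of this class computed alike: add the class's median to the barrier at B3LYP/def2-SVP and allow for 0.2 kcal/mol: in eight of ten or more of these steps the sum lay that near the barrier at B3LYP-D3(BJ)/def2-SVP. For this step the sum is 88.2 kcal/mol and the barrier at B3LYP-D3(BJ)/def2-SVP 88.3 kcal/mol: 0.1 kcal/mol apart, within the allowance; taken as it is, the barrier at B3LYP/def2-SVP misses that at B3LYP-D3(BJ)/def2-SVP by 0.6 kcal/mol; this step is one of the 75 steps counted.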